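Here is the problem as it is set. You are given the step `N[O:9][CH2:3][CH:2](N)[CH:7]=O>>N[CH:2]=[CH2:3].N[O:9][CH:7]=O`, in which one reactant gives two products. The convention for the answer is this: what follows is electronic energy at B3LYP-D3/TZVP in the gas phase wherever nothing else is named, with each barrier counted from the reactant as the data set optimised it on its own. The energies are the RGD1 data set's own, at B3LYP-D3/TZVP; the set assigned the saddle point to this reaction with a trained classifier and reports no path followed from it at a DFT level; bond orders and charges are ours, at B3LYP-D3(BJ)/def2-SVP on the data set's geometries. How high is the barrier, and what is the reaction energy?

Now the solution, and you begin with the structures alone. In the reactant `N[O:9][CH2:3][CH:2](N)[CH:7]=O`, the oxygen O9 carries an amino group and is bonded to the methylene carbon C3. C3 is bonded to C2, which carries an amino group of its own and the aldehyde carbon C7. In the products `N[CH:2]=[CH2:3]` and `N[O:9][CH:7]=O`, O9 is bonded to C7. Which bonds change, then? C7-O9 forms. C2-C7 breaks. C3-O9 breaks. C2-C3 rises to a double bond. Count the reacting atoms and you find four, C2, C3, O9 and C7, so they make up a four-membered ring at the transition state.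

What would you guess about the height of the barrier with no computer at hand? The forecaster reasoned that a four-centre rearrangement of this kind should not go smoothly. It pictured the migrating oxygen bridging two carbons at an acute angle, and it thought that both of its bonds would be partial there. The forecaster thought the amino groups and the aldehyde carbon would help somewhat, but it judged that the four-membered ring should still set a large price.

For the climb the calculation gives a 52.0 kcal/mol barrier in electronic energy at B3LYP-D3/TZVP in the gas phase (above the reactant as the data set optimised it on its own). On the height of the barrier: the blind forecast of 52.0 kcal/mol for the barrier in electronic energy at B3LYP-D3/TZVP in the gas phase (above the reactant as the data set optimised it on its own) came out exactly right, which counts as a hit.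

How long are the two bonds to oxygen at the saddle point? The forecaster expected the oxygen transfer to be roughly symmetric, with both bonds to O9 stretched to about the same length. It reasoned that the bond to C7 should be slightly the shorter one, because it thought the aldehyde carbon a willing partner for O9.

The calculation places the ring distances at 1.66 Å for C7-O9 and 1.88 Å for C2-C7 and 2.01 Å for C3-O9 at the transition state. On the bond that forms: the forecast of 1.95 Å for C7-O9 came out 0.29 Å too long. On the bond from oxygen that breaks: the forecast of 2.05 Å for C3-O9 came out 0.04 Å too long, which counts as a hit.

How far has each bond come? You need a definition before you can ask that: bond orders are Wiberg bond orders in the IAO basis and charges are IAO charges, at B3LYP-D3(BJ)/def2-SVP on the data set's geometries. On the three bonds in turn: C7-O9 stands at 54% of its change in bond order at the transition state, C2-C7 stands at 47% of its change in bond order, and C3-O9 stands at 66% of its change in bond order. For the two breaking bonds the calculation says that at the transition state, C2-C7 is less advanced than C3-O9. The carbon-carbon bond that remains in the ring shows a C2-C3 bond order of 1.30 at the transition state. And where does the saddle point stand overall? The calculation finds that on average the three forming and breaking bonds stand at 56% of their change in bond order, and the saddle point is central.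

That leaves the second thing you were asked for. Set the reactant beside the two products, and the calculation gives a reaction energy of -0.1 kcal/mol in electronic energy at B3LYP-D3/TZVP in the gas phase (between the molecules of the two sides, each as the data set optimised it on its own). What does the way back cost? The calculation gives a 52.0 kcal/mol reverse barrier in electronic energy at B3LYP-D3/TZVP in the gas phase (above the separate products, each as the data set optimised it on its own).

In short: a barrier of 52.0 kcal/mol in electronic energy at B3LYP-D3/TZVP in the gas phase (above the reactant as the data set optimised it on its own); a reaction energy of -0.1 kcal/mol in electronic energy at B3LYP-D3/TZVP in the gas phase (between the molecules of the two sides, each as the data set optimised it on its own).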